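Which groups sit on the reacting atoms? The drawing answers that: `FC(F)(F)/[C:4]([CH:3]=[CH2:6])=[CH:5]\CCC/[CH:7]=[CH:2]/Cl>>FC(F)(F)[C:4]1=[CH:3][CH2:6][C@H:2](Cl)[C@H:7]2CCC[C@H:5]12`. C4 carries the trifluoromethyl group, and C2 carries the chlorine. C6 is a bare methylene end. A three-carbon tether links C5 to C7.

As drawn, from left to right, this step is an intramolecular Diels-Alder reaction.

Which bonds change? C6-C2 and C5-C7 form as new bonds. C3-C4 rises to a double bond, while C6-C3, C4-C5 and C2-C7 each drop to a single bond. The product holds a six-membered ring fused to a five-membered ring. The ring fusion at the saddle point is trans.

What should the climb cost? The forecaster reasoned that the trifluoromethyl group would make the diene less reactive. It reasoned that the chlorinated double bond would offer no strong pairing with that diene. The forecaster argued that the tether would help the rate and leave the electronic barrier alone. It pictured the trans path as fairly comfortable for the tether.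

And what should the step release? The forecaster reasoned that turning two pi bonds into two sigma bonds would make the step strongly downhill. It thought the new trans-fused rings would take some of that back. It expected the lost conjugation at the trifluoromethyl-bearing alkene to do the same. It expected the remaining alkene to keep some stabilization.

How high is the barrier? What follows is electronic energy at ωB97M-V/def2-TZVP on geometries from B3LYP-D3(BJ)/def2-SVP in the gas phase, with each barrier counted from the reactant at its lowest located minimum, wherever nothing else is named. The calculation gives a barrier that comes to 25.3 kcal/mol above the reactant at its lowest located minimum, in electronic energy at ωB97M-V/def2-TZVP//B3LYP-D3(BJ)/def2-SVP in the gas phase. The blind forecast of 27.0 kcal/mol for the barrier in electronic energy above the reactant at its lowest located minimum at ωB97M-V/def2-TZVP//B3LYP-D3(BJ)/def2-SVP in the gas phase came out 1.7 kcal/mol too high, which counts as a hit.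

What does zero-point energy do to that? Going from electronic energy to electronic energy with zero-point energy at B3LYP-D3(BJ)/def2-SVP in the gas phase moves the barrier, counted from the reactant at its lowest located minimum, by 0.5 kcal/mol: the two values count as about the same. The corrected climb comes out as a barrier that comes to 25.8 kcal/mol above the reactant at its lowest located minimum, in electronic energy with zero-point energy at ωB97M-V/def2-TZVP//B3LYP-D3(BJ)/def2-SVP in the gas phase.

What about enthalpy? The enthalpy of activation is the heat taken up at constant pressure in going from the reactant to the saddle point, with zero-point and thermal energy counted in. Going from electronic energy to enthalpy at B3LYP-D3(BJ)/def2-SVP in the gas phase moves the barrier, counted from the reactant at its lowest located minimum, by 0.7 kcal/mol: the two values count as about the same. The step shows a barrier that comes to 24.6 kcal/mol above the reactant at its lowest located minimum, in enthalpy at ωB97M-V/def2-TZVP//B3LYP-D3(BJ)/def2-SVP in the gas phase.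

What does free energy say? Going from electronic energy to free energy (harmonic, 1 atm) at B3LYP-D3(BJ)/def2-SVP in the gas phase raises the barrier, counted from the reactant at its lowest located minimum, by 2.6 kcal/mol. The harmonic treatment yields a barrier that comes to 27.9 kcal/mol above the reactant at its lowest located minimum, in free energy (harmonic, 1 atm) at ωB97M-V/def2-TZVP//B3LYP-D3(BJ)/def2-SVP in the gas phase.

How do the low modes enter? Going from electronic energy to free energy (low modes after Grimme, 1 atm) at B3LYP-D3(BJ)/def2-SVP in the gas phase raises the barrier, counted from the reactant at its lowest located minimum, by 2.0 kcal/mol. The treatment after Grimme yields a barrier that comes to 27.3 kcal/mol above the reactant at its lowest located minimum, in free energy (low modes after Grimme, 1 atm) at ωB97M-V/def2-TZVP//B3LYP-D3(BJ)/def2-SVP in the gas phase.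

Which standard state applies? The harmonic treatment, taken to the other one, has a barrier that comes to 27.9 kcal/mol above the reactant at its lowest located minimum, in free energy (harmonic, 1 M) at ωB97M-V/def2-TZVP//B3LYP-D3(BJ)/def2-SVP in the gas phase. The treatment after Grimme, taken there too, has a barrier that comes to 27.3 kcal/mol above the reactant at its lowest located minimum, in free energy (low modes after Grimme, 1 M) at ωB97M-V/def2-TZVP//B3LYP-D3(BJ)/def2-SVP in the gas phase.

Where does the step lead? The step ends with a -44.4 kcal/mol reaction energy between the reactant and the product, each at its lowest located minimum, in electronic energy at ωB97M-V/def2-TZVP//B3LYP-D3(BJ)/def2-SVP in the gas phase. The path has a -44.4 kcal/mol reaction energy between the minima at the two ends of the path, in electronic energy at ωB97M-V/def2-TZVP//B3LYP-D3(BJ)/def2-SVP in the gas phase. The geometry method returns a -39.9 kcal/mol reaction energy between the minima at the two ends of the path, in electronic energy at B3LYP-D3(BJ)/def2-SVP in the gas phase. The blind forecast of -33.0 kcal/mol for the reaction energy in electronic energy between the reactant and the product, each at its lowest located minimum at ωB97M-V/def2-TZVP//B3LYP-D3(BJ)/def2-SVP in the gas phase came out 11.4 kcal/mol too high.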